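`C/[CH:7]=[S+:3]/[O-:6].FC(F)(F)[C:8]#[C:9]C(F)(F)F>>C[C@@H:7]1[S:3][O:6][C:9](C(F)(F)F)=[C:8]1C(F)(F)F`

`N#CC/[CH:7]=[S+:3]/[O-:6].FC(F)(F)[C:8]#[C:9]C(F)(F)F>>N#CC[C@H:7]1[S:3][O:6][C:9](C(F)(F)F)=[C:8]1C(F)(F)F`

The two reactions drawn here belong to one class: read from left to right, each is a 1,3-dipolar cycloaddition of a sulfine (a thiocarbonyl oxide) to an alkyne.

Constant across the methyl member and the cyanomethyl member: the alkyne and the carbon-sulfur-oxygen unit of the sulfine. The alkyne has its triple bond between C8 and C9, with a trifluoromethyl group on each of those two carbons. The sulfine unit is the chain C7, S3, O6: C7 is double-bonded to S3, S3 carries a formal positive charge, and O6, singly bonded to S3, carries a formal negative charge. C7 also holds one hydrogen and the group that differs. Two bonds form in both reactions, C7-C8 and O6-C9. No bond breaks as drawn. C7-S3 drops to a single bond. C8-C9, triple in the alkyne, is a double bond in the product. The drawn product has no formal charges. The one change between the members is the group on C7: a methyl group in the methyl member, and in the cyanomethyl member a methylene carrying a cyano group. Either way the group sits directly on C7, an atom that forms a new bond; the cyano group is bonded to the methylene. The products are five-membered rings of C7, S3, O6, C9 and C8, with a trifluoromethyl group on each of C9 and C8, and with the varied group and a hydrogen on C7.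

A barrier means, for both members, the height above the separated molecules; both media are asked on one set of geometries, optimised in the gas phase; the barriers are told in electronic energy, all of them at B3LYP-D3(BJ)/def2-SVP; at 1.0 kcal/mol or less a gap counts as too close to call.

For the methyl member the barrier in the gas phase is 2.9 kcal/mol, for the cyanomethyl member it is 3.8 kcal/mol: the two lie 0.9 kcal/mol apart, too close to call.

In a conductor-like polarizable continuum model of acetonitrile one finds a barrier of 4.5 kcal/mol for the methyl member and of 5.8 kcal/mol for the cyanomethyl member; between the two lies a gap of 1.3 kcal/mol, the methyl member being the lower.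

With the change of medium the methyl member's barrier moves by +1.6 kcal/mol and the cyanomethyl member's by +2.0 kcal/mol; the cyanomethyl member's barrier less the methyl member's makes a gap of +0.9 kcal/mol before the change and of +1.3 kcal/mol after, a move of 0.4 kcal/mol.

With 562 pairs of 457 reactions of this class counted, the sizes of the moves have these medians: 3.0 kcal/mol for a barrier, 0.4 kcal/mol for a gap; for eight of ten gaps the move is 1.0 kcal/mol or less; the order that is called in the gas phase, in 276 pairs, stands in the conductor-like model of acetonitrile in 221, is turned round in 1 and is too close to call in 54; the count holds this pair too.

Turning to a further pair of the class, the gap in the conductor-like model of acetonitrile is estimated as the gap in the gas phase, plus or minus 1.0 kcal/mol in eight cases of ten; a single barrier is another matter: its median move, 3.0 kcal/mol, is at least twice the gap's, 0.4 kcal/mol; the 1.0 kcal/mol comes from the spread of the gaps' moves and holds nothing of the error of the continuum model.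

For this pair the gap's move is 0.4 kcal/mol: within the 1.0 kcal/mol of eight in ten; too close to call in the gas phase, the pair's order is called in the conductor-like model of acetonitrile: the methyl member has the lower barrier.

How often such an estimate holds was counted on some computed cases of the class; for further cases it may hold less often.

A basis as small as def2-SVP describes oxidised sulfur poorly. B3LYP-D3(BJ)/def2-SVP puts the gas-phase barriers too low: on the same geometries ωB97M-V/def2-TZVP gives 12.8 kcal/mol for the methyl member and 14.1 kcal/mol for the cyanomethyl member.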